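`[H]/N=[N+:1]1/C([O-])=[C:3](C)[C@@H:4]1O`

One bond has to break in this step, C4-N1, and no new bond has to form. The reactant `[H]/N=[N+:1]1/C([O-])=[C:3](C)[C@@H:4]1O` is a ring of four atoms as drawn: the positively charged N1, the carbon that bears the negatively charged oxygen, the methyl-bearing C3, and C4, which carries a hydroxyl group and a hydrogen. Outside the ring, N1 is joined by a double bond to a nitrogen that holds one hydrogen. When C4-N1 breaks, the ring opens to the chain `[H]/N=[N:1]/C(=O)/[C:3](C)=[CH:4]/O`. In the drawn product both formal charges are gone, the oxygen-bearing carbon has become a carbonyl group, and the double bond that stood between this carbon and C3 has moved along the chain: C3-C4 rises to a double bond. N1 keeps its double bond to the outer nitrogen and remains attached to the carbonyl carbon. The whole change reads `[H]/N=[N+:1]1/C([O-])=[C:3](C)[C@@H:4]1O>>[H]/N=[N:1]/C(=O)/[C:3](C)=[CH:4]/O`. At the saddle point the reacting atoms form a ring of four atoms.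

The saddle point and the minima on both sides of it were optimised at B3LYP-D3(BJ)/def2-SVP in the gas phase; every other level enters as a single point on those geometries. Two questions are open. How high is the climb to the opening of the ring? By how much does that number move when the level is changed while the geometries stay as they are?

A convention comes ahead of any number: energies are given in electronic energy at B3LYP-D3(BJ)/def2-SVP in the gas phase, unless something else is named, and a barrier is counted from the minimum at the reactant end of the path. For the ring opening, on the geometries optimised at B3LYP-D3(BJ)/def2-SVP, the saddle point's and those of the minima on both sides, the barrier in electronic energy above the minimum at the reactant end of the path in the gas phase comes to 9.0 kcal/mol at B3LYP-D3(BJ)/def2-SVP, 8.9 kcal/mol at B3LYP/def2-SVP, 11.6 kcal/mol at M06-2X/def2-TZVP and 11.0 kcal/mol at ωB97M-V/def2-TZVP.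

The reaction energies go through the levels in the same order. The geometry's own level yields a reaction energy in electronic energy between the minima at the two ends of the path at B3LYP-D3(BJ)/def2-SVP in the gas phase that comes to -22.6 kcal/mol. Next stands a reaction energy in electronic energy between the minima at the two ends of the path at B3LYP/def2-SVP//B3LYP-D3(BJ)/def2-SVP in the gas phase that comes to -22.2 kcal/mol. The third level in the series returns a reaction energy in electronic energy between the minima at the two ends of the path at M06-2X/def2-TZVP//B3LYP-D3(BJ)/def2-SVP in the gas phase that comes to -26.0 kcal/mol. The fourth supplies a reaction energy in electronic energy between the minima at the two ends of the path at ωB97M-V/def2-TZVP//B3LYP-D3(BJ)/def2-SVP in the gas phase that comes to -26.6 kcal/mol.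

What remains is the movement of the barrier against the level of the geometry, again level by level. To begin with the level that shares its basis set with the optimisation, set against B3LYP-D3(BJ)/def2-SVP, B3LYP/def2-SVP//B3LYP-D3(BJ)/def2-SVP moves the barrier, counted from the minimum at the reactant end of the path, by 0.1 kcal/mol, which counts as about the same, both in electronic energy in the gas phase. For the next level in the series, set against B3LYP-D3(BJ)/def2-SVP, M06-2X/def2-TZVP//B3LYP-D3(BJ)/def2-SVP raises the barrier, counted from the minimum at the reactant end of the path, by 2.6 kcal/mol, both in electronic energy in the gas phase. Finally, set against B3LYP-D3(BJ)/def2-SVP, ωB97M-V/def2-TZVP//B3LYP-D3(BJ)/def2-SVP raises the barrier, counted from the minimum at the reactant end of the path, by 2.0 kcal/mol, both in electronic energy in the gas phase.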